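What has to happen to the bonds in `C/[CH:9]=[CH:2]/[CH2:1][B-:3](F)(F)[N+:4](C1CC1)=[CH2:8]>>C[C@H:9]([CH2:8][N:4](C1CC1)[B:3](F)F)[CH:2]=[CH2:1]`?

C9-C8 has to form and C1-B3 has to break. The step drawn here, read from left to right, is a transfer of the allyl group from boron to the imine carbon within the adduct of an allylborane with an imine, over a ring of six, giving an aminoborane. The reactant `[CH2:8]=[N+:4](C1CC1)[B-:3](F)(F)[CH2:1]/[CH:2]=[CH:9]/C` has a boron atom, B3, that holds two fluorines and a formal negative charge. B3 is bonded to C1 and to N4. N4 bears a formal positive charge and a cyclopropyl group, and it is double-bonded to C8, a methylene end. From C1, also a methylene carbon, the chain runs on to C2 and C9, which share a double bond drawn trans; C9 carries one hydrogen and a methyl group. In the product `[CH2:1]=[CH:2][C@H:9](C)[CH2:8][N:4]([B:3](F)F)C1CC1`, C2-C1 rises to a double bond, which leaves a vinyl group on C9. C9-C2 drops to a single bond, and N4-C8 drops to a single bond. C9 holds four different groups, namely hydrogen, methyl, vinyl and the methylene C8, and it is drawn with a defined configuration. B3 has three neighbours in the product, N4 and the two fluorines, and neither B3 nor N4 carries a formal charge.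

Every structure stays as optimised in the gas phase; a solvent model changes the energy alone; barriers are heights above the reactant at its lowest located minimum; the barriers told here are electronic energies, all at B3LYP-D3(BJ)/def2-SVP. This step's numbers are for its boat transition state. For this step a barrier of 11.8 kcal/mol in the gas phase stands beside one of 13.4 kcal/mol in a conductor-like polarizable continuum model of toluene, and the shift is +1.6 kcal/mol. Among the steps counted for the class, 192 in all, a median shift of +1.1 kcal/mol is found, and a span of +0.6 kcal/mol to +1.8 kcal/mol for eight of ten; this step belongs to those counted and lies within that span. If a further step of this class is in question, the barrier in the conductor-like model of toluene is estimated as the one in the gas phase plus 1.1 kcal/mol; that estimate has a margin of 0.7 kcal/mol (so far does the span reach from its median); the margin is as wide as the shift scatters in the class and says nothing of a model's accuracy; more than half of the median shift is margin here (0.7 kcal/mol of 1.1 kcal/mol): the direction carries to a further step, the size much less so. On the present step 11.8 kcal/mol plus 1.1 kcal/mol comes out at 12.9 kcal/mol; computed in the conductor-like model of toluene, the barrier is 13.4 kcal/mol; the gap, 0.5 kcal/mol, lies inside the margin; with nothing added the gap would be 1.6 kcal/mol.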